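`F[C:7]([CH:8]=[CH2:2])=[CH2:1].C/[N:5]=[CH:6]/C1CC1`

Fluorine sits on C7, which is doubly bonded to the methylene end C1 and joined to C8; C8 is doubly bonded to the methylene end C2. In the other partner, N5 carries a methyl group, and C6 carries a cyclopropyl group and a hydrogen. Drawn as a reaction, this is `F[C:7]([CH:8]=[CH2:2])=[CH2:1].C/[N:5]=[CH:6]/C1CC1>>C[N:5]1[CH2:1][C:7](F)=[CH:8][CH2:2][C@H:6]1C1CC1`.

As drawn, from left to right, this step is a hetero-Diels-Alder reaction of a diene with a heterodienophile.

Which bonds change? Two bonds form, C2-C6 and C1-N5, and a ring of six atoms closes. C6-N5 drops to a single bond, as do C7-C1 and C2-C8, while C8-C7 rises to a double bond.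

How hard should this be? The forecaster reasoned that nothing on the imine pulled electron density away from the reacting atoms. It thought the fluorine on C7 mildly deactivated the diene by induction. It also judged the cyclopropyl group a modest donor that left C6 slightly less electrophilic. The imine should therefore be a poor partner for this diene, and the barrier should be high for a thermal cycloaddition.

And how much energy should the step release? The forecaster reasoned that two pi bonds turning into two sigma bonds would release a good deal of energy. It expected the sacrifice of a carbon-nitrogen double bond to keep the reaction short of extreme.

How high is the climb? One convention comes first: unless something else is named, barriers are counted from the separated molecules and given in electronic energy, in the gas phase, at ωB97M-V/def2-TZVP//B3LYP-D3(BJ)/def2-SVP. The path computed for this step runs through the endo saddle point, though the exo one is lower in energy. The saddle point carries a 31.2 kcal/mol barrier above the separated molecules, in electronic energy at ωB97M-V/def2-TZVP//B3LYP-D3(BJ)/def2-SVP in the gas phase. The blind forecast of 27.0 kcal/mol for the barrier in electronic energy above the separated molecules at ωB97M-V/def2-TZVP//B3LYP-D3(BJ)/def2-SVP in the gas phase turned out 4.2 kcal/mol too low.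

Does the starting point matter? The minimum at the reactant end of the path, the complex of the two partners, is a second place to count from. From there the saddle point stands at a 32.9 kcal/mol barrier above the complex of the two partners, in electronic energy at ωB97M-V/def2-TZVP//B3LYP-D3(BJ)/def2-SVP in the gas phase.

How far apart do the two zeros lie? Counted from the complex of the two partners the barrier in electronic energy at B3LYP-D3(BJ)/def2-SVP in the gas phase is 3.0 kcal/mol higher than counted from the separated molecules. The depth of the complex is no sharp number here: in a double-zeta basis close partners borrow each other's basis functions, and that lowers both the complex and the transition state by a few kcal/mol against the separated molecules.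

What happens when the geometries stay fixed and only the energy evaluation changes? The barrier in electronic energy above the separated molecules in the gas phase, always with the saddle point and the minima on both sides as optimised at B3LYP-D3(BJ)/def2-SVP, comes to 24.8 kcal/mol at B3LYP-D3(BJ)/def2-SVP, 35.6 kcal/mol at B3LYP/6-31G(d), 25.8 kcal/mol at PBE0-D3(BJ)/def2-TZVP, 28.0 kcal/mol at ωB97X-D/def2-SVP and 31.2 kcal/mol at ωB97M-V/def2-TZVP. Two of these steps can be spelled out. From B3LYP-D3(BJ)/def2-SVP to ωB97X-D/def2-SVP//B3LYP-D3(BJ)/def2-SVP the barrier, counted from the separated molecules, rises by 3.2 kcal/mol; both barriers are in electronic energy in the gas phase. From B3LYP-D3(BJ)/def2-SVP to B3LYP/6-31G(d)//B3LYP-D3(BJ)/def2-SVP the barrier, counted from the separated molecules, rises by 10.8 kcal/mol; both barriers are in electronic energy in the gas phase.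

Where does the step lead? The step ends with a reaction energy of -32.1 kcal/mol between the separate, relaxed molecules of the two sides, in electronic energy at ωB97M-V/def2-TZVP//B3LYP-D3(BJ)/def2-SVP in the gas phase. The blind forecast of -29.0 kcal/mol for the reaction energy in electronic energy between the separate, relaxed molecules of the two sides at ωB97M-V/def2-TZVP//B3LYP-D3(BJ)/def2-SVP in the gas phase turned out 3.1 kcal/mol too high. The path closes with a reaction energy of -29.2 kcal/mol between the minima at the two ends of the path, in electronic energy at ωB97M-V/def2-TZVP//B3LYP-D3(BJ)/def2-SVP in the gas phase. The same path carries a reaction energy of -27.3 kcal/mol between the minima at the two ends of the path, in electronic energy at B3LYP-D3(BJ)/def2-SVP in the gas phase.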